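`C=CC[N+:8](=[CH2:9])[O-:1].C1CC1[CH:3]=[CH2:7]>>C=CC[N:8]1[CH2:9][CH2:7][C@@H:3](C2CC2)[O:1]1`

`C=CC[N+:8](=[CH2:9])[O-:1].FC(F)(F)[CH:3]=[CH2:7]>>C=CC[N:8]1[CH2:9][CH2:7][C@@H:3](C(F)(F)F)[O:1]1`

Each of the two reactions drawn here, read from left to right, is a 1,3-dipolar cycloaddition of a nitrone to an alkene.

Both the cyclopropyl member and the trifluoromethyl member start from the same nitrone: N8 carries an allyl group, a methylene carbon C9 through a double bond, and the oxygen O1, with a plus charge drawn on N8 and a minus charge on O1. The double bond of the allyl group stays untouched in both drawings. The partner in each case is an alkene with a bare methylene end, C7, double-bonded to C3, a carbon with one hydrogen and one substituent. The bond changes are the same in both reactions. C9-C7 forms, O1-C3 forms, and no bond breaks as drawn: C9-N8 drops to a single bond, and C7-C3 drops to a single bond. The one change is the group on C3. The cyclopropyl member has a cyclopropyl group there, a three-membered carbon ring, and the trifluoromethyl member has a trifluoromethyl group, a carbon with three fluorines. In each, the group sits directly on a carbon that takes a new bond. Each product is an isoxazolidine, a ring of five atoms running O1, N8, C9, C7, C3, neutral as drawn, with the allyl group on N8 and the varied group on C3, now a stereocentre.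

Each structure is the one optimised in the gas phase, and the solvent model is laid on it by a single point; the zero of both barriers is the separated molecules; gaps of 1.0 kcal/mol or less are left uncalled; the barriers are told in electronic energy, all of them at B3LYP-D3(BJ)/def2-SVP.

The cyclopropyl member comes to a barrier of 7.4 kcal/mol in the gas phase, the trifluoromethyl member to one of 3.2 kcal/mol: the two lie 4.2 kcal/mol apart, and the trifluoromethyl member has the lower barrier.

In a conductor-like polarizable continuum model of toluene the calculation gives 9.0 kcal/mol for the cyclopropyl member and 4.5 kcal/mol for the trifluoromethyl member; the gap is 4.5 kcal/mol, and the lower barrier is the trifluoromethyl member's.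

From the gas phase to the conductor-like model of toluene the cyclopropyl member's barrier moves by +1.6 kcal/mol and the trifluoromethyl member's by +1.3 kcal/mol; with its sign, as the trifluoromethyl member's barrier less the cyclopropyl member's, the gap reads -4.2 kcal/mol and then -4.5 kcal/mol: a move of 0.3 kcal/mol.

Taking the counted pairs of the class together, 161 pairs of 208 reactions, a single barrier moves by a median of 1.5 kcal/mol, the gap of a pair by a median of 0.2 kcal/mol, signs left aside; eight of ten gaps keep within 0.5 kcal/mol; where the gap is called in the gas phase, in 97 pairs, the order holds in the conductor-like model of toluene in 87, turns in none and is too close to call in 10; the count holds this pair too.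

Where a further pair of the class comes in, the gap in the conductor-like model of toluene is estimated as the gap in the gas phase, plus or minus 0.5 kcal/mol in eight cases of ten; a barrier by itself moves by 1.5 kcal/mol in the median, at least twice as far as a gap (0.2 kcal/mol); how true the continuum model is lies outside these numbers.

This pair's own move of the gap, 0.3 kcal/mol, lies within the 0.5 kcal/mol of eight in ten; the order of the two holds, with the trifluoromethyl member the lower in the gas phase as in the conductor-like model of toluene.

How often such an estimate holds was counted on some computed cases of the class; for further cases it may hold less often.

The members are compared by their endo transition states, and the exo ones are left out.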